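`CC[CH:1]=[N+:4]=[N-:2].COC(=O)C[C:7]#[CH:5]>>CC[C@@H:1]1[N:4]=[N:2][CH:5]=[C:7]1CC(=O)OC`

`C[CH:1]=[N+:4]=[N-:2].COC(=O)C[C:7]#[CH:5]>>COC(=O)C[C:7]1=[CH:5][N:2]=[N:4][C@@H:1]1C`

Each of the two reactions drawn here, read from left to right, is a 1,3-dipolar cycloaddition of a diazo compound to an alkyne.

Single change between the two: the group on C1 is an ethyl group in the ethyl member and a methyl group in the methyl member, and the rest of the drawings is identical, apart from the hand drawn at C1 in the products, which is arbitrary, since each reaction gives both enantiomers. That group sits directly on C1, a reacting atom. The left-hand molecule is a diazo compound in each case: diazopropane in the ethyl member, diazoethane in the methyl member. Its chain runs C1, N4, N2, with C1 carrying one hydrogen plus the changed group, N4 formally positive and N2 formally negative. The partner is the same terminal alkyne in both. C5 is its end carbon with a hydrogen on it, and C7 is the inner carbon, carrying a methylene group that leads on to a methyl ester. Two bonds form, C1-C7 and N2-C5, and no bond is drawn as breaking. C1-N4 drops to a single bond, and C7-C5 goes from triple to double. Each product is a ring of five atoms, running C1, N4, N2, C5, C7, with a double bond between the two nitrogens. The ester side chain stays on C7, outside the ring.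

Every barrier below is an electronic energy in the gas phase; both levels use one set of geometries, optimised at B3LYP-D3(BJ)/def2-SVP; both members' barriers are counted from the separated molecules; at 1.0 kcal/mol or less a gap counts as too close to call.

At B3LYP-D3(BJ)/def2-SVP, the ethyl member has a barrier of 10.5 kcal/mol and the methyl member one of 9.4 kcal/mol: the two lie 1.1 kcal/mol apart, and the methyl member has the lower barrier.

At ωB97M-V/def2-TZVP one finds a barrier of 14.3 kcal/mol for the ethyl member and of 13.1 kcal/mol for the methyl member; the gap is 1.2 kcal/mol, and the lower barrier is the methyl member's.

The barriers move by +3.8 kcal/mol for the ethyl member and by +3.7 kcal/mol for the methyl member between B3LYP-D3(BJ)/def2-SVP and ωB97M-V/def2-TZVP; the methyl member's barrier less the ethyl member's makes a gap of -1.1 kcal/mol before the change and of -1.2 kcal/mol after, a move of 0.1 kcal/mol.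

Taking the counted pairs of the class together, 327 pairs of 313 reactions, a gap moves by 0.4 kcal/mol in the median where a barrier moves by 3.5 kcal/mol (sizes alone), and by 1.1 kcal/mol or less in eight pairs of ten; 226 of the pairs have a gap that is called at B3LYP-D3(BJ)/def2-SVP: at ωB97M-V/def2-TZVP the order is kept in 209 of these, turned round in 4 and too close to call in 13; this pair is one of those counted.

As for a further pair of this class, take the gap at B3LYP-D3(BJ)/def2-SVP as the estimate of the gap at ωB97M-V/def2-TZVP, usually to within 1.1 kcal/mol; a single barrier is another matter: its median move, 3.5 kcal/mol, is at least twice the gap's, 0.4 kcal/mol; the 1.1 kcal/mol comes from the spread of the gaps' moves and says nothing of the error of either level.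

The gap of this pair moves by 0.1 kcal/mol, which lies within the 1.1 kcal/mol that covers eight cases of ten; and the order stands: the lower barrier is the methyl member's at B3LYP-D3(BJ)/def2-SVP and at ωB97M-V/def2-TZVP.

How often such an estimate holds was counted on some computed cases of the class; for further cases it may hold less often.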